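Here is the problem as it is set. Take the fragmentation `C[CH:9]([C:6]#N)[CH:1](N)[CH:4]=O>>C/[CH:9]=[CH:1]\N.N#[C:6][CH:4]=O`, in which one molecule gives two. How high is the barrier, and where between the two sides does the transition state stand? The convention for the answer is this: energies are given in electronic energy at B3LYP-D3/TZVP in the gas phase, unless something else is named, and a barrier is counted from the reactant as the data set optimised it on its own. Bond orders and charges are ours, at B3LYP-D3(BJ)/def2-SVP on the geometries of the RGD1 data set; the energies are that set's own, at B3LYP-D3/TZVP; the set assigned the saddle point to this reaction with a trained classifier, and it reports no path followed from it at a DFT level.

Now the solution, and you begin with the drawing. What is bonded to what in the reactant `C[CH:9]([C:6]#N)[CH:1](N)[CH:4]=O`? C9 carries a methyl group and the cyano carbon C6. Its neighbour C1 carries the amino group and the formyl carbon C4. Look at the products next. In `N#[C:6][CH:4]=O` the formyl carbon and the cyano carbon are bonded to each other, so C4-C6 forms. C1-C4 breaks, and C9-C6 breaks as well. In `C/[CH:9]=[CH:1]\N` you find C1-C9, which rises to a double bond. Which atoms take part? Four carbons, C4, C1, C9 and C6, and they make up a ring of four atoms at the transition state.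

What would you say about the barrier with only these drawings in hand? The forecaster reasoned that a four-centre exchange in a neutral closed-shell molecule should cost a great deal of energy. It thought that the amino lone pair could support C1 while the formyl carbon departs. It reasoned that the cyano group should leave C9 readily and that the methyl group would help the new double bond. The forecaster concluded that these groups would ease the exchange and that they could not make it easy. For the geometry the forecaster pictured a stretched ring, and it expected C1-C4 to be pulled out beyond a normal single bond. It expected the new C4-C6 contact to be long as well.

How high is the climb, then? The calculation gives a barrier in electronic energy at B3LYP-D3/TZVP in the gas phase (above the reactant as the data set optimised it on its own) that comes to 74.5 kcal/mol. On the barrier: the blind forecast of 58.0 kcal/mol for the barrier in electronic energy at B3LYP-D3/TZVP in the gas phase (above the reactant as the data set optimised it on its own) lies 16.5 kcal/mol under the calculated value. What about the two sides against each other? For that the calculation gives a 28.1 kcal/mol reaction energy in electronic energy at B3LYP-D3/TZVP in the gas phase (between the molecules of the two sides, each as the data set optimised it on its own). For the way back it gives a 46.4 kcal/mol reverse barrier in electronic energy at B3LYP-D3/TZVP in the gas phase (above the separate products, each as the data set optimised it on its own).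

Now the ring itself. How long are its three forming and breaking bonds? The calculated saddle point shows lengths of 1.80 Å for C4-C6 and 1.71 Å for C1-C4 and 2.12 Å for C9-C6 at the transition state. On the new bond: the forecast of 2.05 Å for C4-C6 is 0.25 Å longer than the calculated value. On the bond to the formyl carbon: the forecast of 2.15 Å for C1-C4 is 0.44 Å longer than the calculated value.

Next you turn to bond orders. What do they mean here? A word on the scheme: charges are IAO charges and bond orders are Wiberg bond orders in the IAO basis, at B3LYP-D3(BJ)/def2-SVP on the data set's geometries. How far has each bond come? For the new bond, C4-C6 stands at 56% of its change in bond order at the transition state. For the two that break, C1-C4 stands at 28% of its change in bond order, and C9-C6 stands at 72% of its change in bond order. Set the two breaking bonds side by side: C9-C6 is further along than C1-C4 at the transition state. And the bond between C1 and C9? There the calculation gives a C1-C9 bond order of 1.13 at the transition state. Where does that place the saddle point as a whole? On the three bonds: on average the three forming and breaking bonds stand at 52% of their change in bond order, and the transition state is central.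

The answer: a barrier of 74.5 kcal/mol in electronic energy at B3LYP-D3/TZVP in the gas phase (above the reactant as the data set optimised it on its own); a central transition state.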